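The bonds to be made and broken are named by the atom labels of this drawing: `CC(C)C(=O)[CH:2]=[CH2:10].C[C:1](=[O:4])[O:7][OH:8]>>CC(C)C(=O)[C@@H:2]1[CH2:10][O:8]1.C[C:1]([OH:4])=[O:7]`. As drawn, from left to right, this step is an epoxidation of an alkene by a peracid (the Prilezhaev reaction). C10-O8, C2-O8 and H8-O4 are the three new bonds on the product side; O8-O7 and O8-H8 are the two that are gone. The left side holds two molecules. The first, `[CH2:10]=[CH:2]C(=O)C(C)C`, is a ketone with an isopropyl group on one side of its carbonyl and a vinyl group on the other. C2 is the vinyl carbon that carries the ketone's carbonyl group, and C10 is the terminal methylene carbon with two hydrogens. The second, `C[C:1](=[O:4])[O:7][OH:8]`, is peracetic acid: C1 has a double bond to O4 and a single bond to O7, and O7 is joined to O8, which carries H8. On the right, O8 is bonded to both C2 and C10, and C10-C2 drops to a single bond. The product `CC(C)C(=O)[C@@H:2]1[CH2:10][O:8]1` is an epoxide, a three-membered ring of two carbons and one oxygen, with the ketone's carbonyl group attached to the ring. C2 is drawn with a defined configuration in this epoxide. The former H8 now sits on O4, C1-O4 drops to a single bond, and O7-C1 rises to a double bond. This gives the other product, `CC(=O)O`, acetic acid. The class is one in which two molecules become two others; both reaction energies are differences between the separate, relaxed molecules of the two sides, product side less reactant side; a single level serves throughout, B3LYP-D3(BJ)/def2-SVP in the gas phase, for geometries and harmonic frequencies too; each species counts as an ideal gas at 1 atm, 298.15 K. In electronic energy the reaction energy is -46.1 kcal/mol, in free energy -44.2 kcal/mol: this step's correction comes to +1.9 kcal/mol. By itself the entropy term is +0.9 kcal/mol: no molecule is gained or lost, so little free motion is traded for vibration or back; zero-point energy and thermal enthalpy make up the other +1.0 kcal/mol of the correction. Whatever the class, over 2,071 computed steps in which two molecules become two others, the largest with 23 non-hydrogen atoms, the correction has a median of +1.9 kcal/mol, and four in five lie between +0.1 kcal/mol and +3.7 kcal/mol; a step of an unknown class can go by this: add 1.9 kcal/mol to its electronic reaction energy, give or take 1.8 kcal/mol. A step run backwards has the opposite correction, though, so that estimate holds only for steps like those counted. Within the class, over 503 counted steps, the correction has its median at +1.9 kcal/mol; +1.4 kcal/mol to +2.4 kcal/mol holds four of five; this step lies inside that range. On a further step of the class the estimate of the reaction energy in free energy is its electronic reaction energy plus 1.9 kcal/mol, give or take 0.5 kcal/mol (how far that range reaches from its median); both margins are on the correction between the two kinds of energy, neither on the level's own error. For this step the coarser estimate, -44.2 kcal/mol, meets the computed value to the tenth. With the class's median, -46.1 kcal/mol plus 1.9 kcal/mol, the estimate for this step, -44.2 kcal/mol, meets the computed value to the tenth; here the two rules come equally near.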